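Start with what sits on the reacting atoms of `CC(C)/[CH:3]=[N+:6](/C)[CH2-:8]` and `CO[C:2]#[CH:5]`. In the azomethine ylide, C3 carries an isopropyl group and is drawn double-bonded to N6. N6 carries a methyl group and the formal positive charge. C8, at the other end, is a bare methylene with the formal negative charge. In the alkyne, C2 carries the methoxy group through its oxygen, and C5 carries only a hydrogen. So each partner has one substituted reacting carbon and one unsubstituted reacting carbon, and each end of the ylide has to bond to one end of the triple bond.

That gives a fork, with two ways of lining the partners up. On the substituted carbon at unsubstituted carbon path, drawn as `CC(C)/[CH:3]=[N+:6](/C)[CH2-:8].CO[C:2]#[CH:5]>>CO[C:2]1=[CH:5][C@@H:3](C(C)C)[N:6](C)[CH2:8]1`, the new bonds are C3-C5 and C8-C2. The product is `CO[C:2]1=[CH:5][C@@H:3](C(C)C)[N:6](C)[CH2:8]1`, a five-membered ring in which C5 sits between the isopropyl-bearing C3 and the methoxy-bearing C2. On the substituted carbon at substituted carbon path, drawn as `CC(C)/[CH:3]=[N+:6](/C)[CH2-:8].CO[C:2]#[CH:5]>>CO[C:2]1=[CH:5][CH2:8][N:6](C)[C@@H:3]1C(C)C`, the new bonds are C3-C2 and C8-C5. The product is `CO[C:2]1=[CH:5][CH2:8][N:6](C)[C@@H:3]1C(C)C`, where the isopropyl-bearing carbon and the methoxy-bearing carbon are directly bonded. In both rings C3-N6 drops to a single bond, and the double bond left in the ring joins C2 and C5.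

The forecaster reasoned that both partners would be only weakly polarized, a mistake in the case of the alkyne, whose triple bond is markedly polarized by donation from the methoxy oxygen. The forecaster argued that C3 and C2 would have to approach each other directly on the path that pairs them, with the isopropyl and methoxy groups side by side. The forecaster judged that keeping these two groups apart would outweigh any orbital preference for pairing the substituted ends. The forecaster expected that the substituted carbon at unsubstituted carbon path would have the lower barrier.

Unless the sentence names something else, read every energy as electronic energy at ωB97M-V/def2-TZVP on geometries from B3LYP-D3(BJ)/def2-SVP in the gas phase and every barrier as measured from the separated molecules. The blind forecast that the substituted carbon at unsubstituted carbon path would have the lower barrier does not hold: the barrier in electronic energy above the separated molecules at ωB97M-V/def2-TZVP//B3LYP-D3(BJ)/def2-SVP in the gas phase on the substituted carbon at unsubstituted carbon path, -0.5 kcal/mol, and that on the substituted carbon at substituted carbon path, -0.1 kcal/mol, are about the same.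

The gap between the paths comes next. The barrier in electronic energy above the separated molecules at ωB97M-V/def2-TZVP//B3LYP-D3(BJ)/def2-SVP in the gas phase of the substituted carbon at substituted carbon path and that of the substituted carbon at unsubstituted carbon path lie 0.4 kcal/mol apart, which counts as about the same. The substituted carbon at unsubstituted carbon path and the substituted carbon at substituted carbon path lie too close to name a winner.

What do the two saddle points look like? Bond orders are Wiberg bond orders in the IAO basis and charges are IAO charges, at B3LYP-D3(BJ)/def2-SVP. Take the new bonds C3-C5 and C8-C2: C3-C5 stands at 12% of its change in bond order at the transition state of the substituted carbon at unsubstituted carbon path, and C8-C2 stands at 16% of its change in bond order. At the transition state of the substituted carbon at unsubstituted carbon path, C8-C2 and C3-C5 are about equally far along. The other pairing has C3-C2 and C8-C5 as its new bonds: C3-C2 stands at 17% of its change in bond order at the transition state of the substituted carbon at substituted carbon path, and C8-C5 stands at 14% of its change in bond order. C3-C2 and C8-C5 are about equally far along at the transition state of the substituted carbon at substituted carbon path. The transition state is early in both paths.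

The ylide carbons come next: the two paths are about the same in the charge on C3 and the charge on C8, all at the transition state. The alkyne carbons show C5 with a charge of -0.38 e at the transition state of the substituted carbon at unsubstituted carbon path and C2 with a charge of 0.12 e. Beside them stand C5 with a charge of -0.37 e at the transition state of the substituted carbon at substituted carbon path and C2 with a charge of 0.10 e.

Past the saddle points lie the two rings. The reaction energy in electronic energy between the separate, relaxed molecules of the two sides at ωB97M-V/def2-TZVP//B3LYP-D3(BJ)/def2-SVP in the gas phase on the substituted carbon at unsubstituted carbon path, -98.3 kcal/mol, and that on the substituted carbon at substituted carbon path, -98.1 kcal/mol, are about the same.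

One more pair of barriers remains. The barrier in electronic energy above the separated molecules at B3LYP-D3(BJ)/def2-SVP in the gas phase on the substituted carbon at unsubstituted carbon path, -2.5 kcal/mol, and that on the substituted carbon at substituted carbon path, -2.7 kcal/mol, are about the same.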